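What could the forecaster see? Only the two drawn sides, the list of bonds that change, and the questions asked. No geometry, no energy, no number of any kind. I put myself in the same seat and read the structures.

The reactants are `[C-:2]#[O+:9]` and `NC(=O)[C:4]1([OH:8])C[CH2:5]1`. The product is one molecule, `NC(=O)[C:4](C[CH2:5][CH:2]=[O:9])=[O:8]`. I go bond by bond. C2 is the carbon of the small reactant. C4 is a ring carbon that carries the hydroxyl group and the amide group. C5 is a ring methylene carbon. C5-C2 forms. C2-H8 forms. O8-H8 breaks. C5-C4 breaks. The three-membered ring is gone in the product, C4-O8 rises to a double bond, and C2-O9 drops from a triple to a double bond. C2 carries the former H8 in the product, as an aldehyde carbon. The reacting atoms C2, H8, O8, C4 and C5 make a ring of five at the saddle point. That is all the drawing gives me.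

Now the forecaster's reasoning. The forecaster reasoned that opening the small ring would ease the cleavage of the ring bond. It thought that the amide group would support the new ketone. The forecaster judged the small reactant to be a poor partner for making a bond at carbon. It reasoned that making two bonds while breaking two others would be geometrically demanding. The forecaster therefore expected a high barrier, in spite of the energy release it expected overall.

On geometry, the forecaster expected the ring bond to be stretched but still present at the saddle point. It reasoned that ring opening and ketone formation should be advanced before the small reactant could bind. The hydrogen was expected to sit roughly between its two partners, with its bond to oxygen lengthened. The forecaster pictured a saddle point that would look like neither side.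

I commit to that picture and turn to the calculation. Geometry comes before energy. For the four bonds that form or break, the calculation gives C2-H8 at 1.33 Å and C5-C2 at 2.17 Å and O8-H8 at 1.25 Å and C5-C4 at 1.94 Å at the transition state.

How far has each bond come? I need a convention for that: charges are IAO charges and bond orders are Wiberg bond orders in the IAO basis, at B3LYP-D3(BJ)/def2-SVP on the data set's geometries. On the hydrogen transfer, C2-H8 has made 58% of its change in bond order at the transition state, and O8-H8 has made 57% of its change in bond order. On the carbon skeleton, C5-C2 has made 39% of its change in bond order, and C5-C4 has made 53% of its change in bond order. Over the whole set, the four forming and breaking bonds have made 52% of their change in bond order on average. The calculation also gives a synchronicity of 0.92 at the transition state.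

Next the energies, and I fix the convention for them: what follows is electronic energy at B3LYP-D3/TZVP in the gas phase wherever nothing else is named, with each barrier counted from the separate reactants, each as the data set optimised it on its own. The energies are the RGD1 data set's own, at B3LYP-D3/TZVP; the set assigned the saddle point to this reaction with a trained classifier and reports no path followed from it at a DFT level; bond orders and charges are ours, at B3LYP-D3(BJ)/def2-SVP on the data set's geometries. For the forward direction the calculation gives a barrier of 40.5 kcal/mol in electronic energy at B3LYP-D3/TZVP in the gas phase (above the separate reactants, each as the data set optimised it on its own). Between the two sides it gives a reaction energy of -24.4 kcal/mol in electronic energy at B3LYP-D3/TZVP in the gas phase (between the molecules of the two sides, each as the data set optimised it on its own). For the way back it gives a reverse barrier of 64.8 kcal/mol in electronic energy at B3LYP-D3/TZVP in the gas phase (above the product as the data set optimised it on its own).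

Now I go guess by guess. On the barrier: the blind forecast of 40.0 kcal/mol for the barrier in electronic energy at B3LYP-D3/TZVP in the gas phase (above the separate reactants, each as the data set optimised it on its own) came out 0.5 kcal/mol too low, which counts as a hit. On the bond from oxygen to hydrogen: the blind forecast of 1.20 Å for O8-H8 at the transition state came out 0.05 Å too short, which counts as a hit. On the ring bond: the forecast of 2.00 Å for C5-C4 came out 0.06 Å too long, which counts as a hit. On the look of the saddle point: the blind forecast that the transition state would be central holds: the transition state is central.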